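`CO[C:4]([CH:9]=[CH2:2])=[CH2:5].O=C1C[C:6](=[CH2:1])C(=O)O1`

How much does the barrier of this ring closure move when the group on C4 is changed?

Good question, and it pays to start with the drawings before any energy. Look first at the partner that all four members share, `[CH2:1]=[C:6]1CC(=O)OC1=O`. Its ring has five atoms: two carbonyl carbons, the ring oxygen, a methylene and C6. C6 carries the exocyclic double bond to C1, and its ring neighbours are one carbonyl carbon and the ring methylene. C1, at the other end of that double bond, carries two hydrogens and nothing else.

Now the diene. Its chain runs C2, C9, C4, C5, with C2-C9 and C4-C5 drawn as double bonds. C2 and C5 are bare methylene ends, C9 carries one hydrogen, and C4 carries the group that varies. That group sits next to the reacting end C5, on an atom that takes no new partner.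

The four dienes are `[CH2:2]=[CH:9][C:4](=[CH2:5])OC` for the methoxy member, `[CH2:2]=[CH:9][C:4](=[CH2:5])Br` for the bromo member, `[CH2:2]=[CH:9][C:4](=[CH2:5])Cl` for the chloro member and `[CH2:2]=[CH:9][C:4](=[CH2:5])C` for the methyl member. By the atom attached to C4 they fall into three groups: oxygen in the methoxy member, a halogen in the bromo and chloro members, carbon in the methyl member. Everything else in the drawings stays the same.

The change itself is shared too. For the methoxy member it is `CO[C:4]([CH:9]=[CH2:2])=[CH2:5].O=C1C[C:6](=[CH2:1])C(=O)O1>>CO[C:4]1=[CH:9][CH2:2][C@@:6]2(CC(=O)OC2=O)[CH2:1][CH2:5]1`. C2-C6 forms and C5-C1 forms, and the reacting atoms make a ring of six atoms at the transition state. C2-C9, C4-C5 and C6-C1 each drop to a single bond, and C9-C4 rises to a double bond. C6 ends up as a spiro centre shared by the new ring and the anhydride ring.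

Now picture a forecaster with the drawings alone. The forecaster reasoned that the dienophile was electron-poor and that the barrier would track how electron-rich each diene was. The forecaster judged that the methoxy group was the strongest donor and would give the lowest barrier. The methyl group was expected to come next as a weak donor with no inductive penalty. The forecaster argued that donation and inductive pull would largely cancel in the halogens and leave both behind the methyl diene. The forecaster thought that bromine would withdraw less strongly than chlorine and that the chloro diene would have the highest barrier.

To test that we need energies. Energies are given in electronic energy at ωB97M-V/def2-TZVP//B3LYP-D3(BJ)/def2-SVP in the gas phase, unless something else is named, and a barrier is counted from the separated molecules. The members are compared by their exo transition states, and the endo ones are left out. First the barriers: the blind forecast that the barriers would rise in the order the methoxy member, the methyl member, the bromo member and the chloro member stays open: the calculation does not settle it: in rising order of the barrier in electronic energy above the separated molecules at ωB97M-V/def2-TZVP//B3LYP-D3(BJ)/def2-SVP in the gas phase: the bromo member, 16.1 kcal/mol, and the chloro member, 16.3 kcal/mol, and the methoxy member, 16.6 kcal/mol, and the methyl member, 16.6 kcal/mol, about the same. The calculation spreads the four members over a range of 0.5 kcal/mol between the lowest and the highest value of the barrier in electronic energy above the separated molecules at ωB97M-V/def2-TZVP//B3LYP-D3(BJ)/def2-SVP in the gas phase in the series.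

Let us take the other quantities one at a time, beginning with the reaction energy. From the calculation, in rising order of the reaction energy in electronic energy between the separate, relaxed molecules of the two sides at ωB97M-V/def2-TZVP//B3LYP-D3(BJ)/def2-SVP in the gas phase: the bromo member, -48.8 kcal/mol, and the methoxy member, -48.5 kcal/mol, and the methyl member, -48.5 kcal/mol, about the same; the chloro member, -47.2 kcal/mol.

How far have the new bonds come at the saddle point? The bond orders are of Wiberg's kind, in the IAO basis, at B3LYP-D3(BJ)/def2-SVP. The transition state is early in all four members. Take the methoxy member: C2-C6 stands at 19% of its change in bond order at the transition state of the methoxy member, and C5-C1 stands at 52% of its change in bond order. On average the two forming bonds stand at 36% of their change in bond order. Turning to the methyl member, C2-C6 stands at 23% of its change in bond order at the transition state of the methyl member, and C5-C1 stands at 46% of its change in bond order. The two halogen members come next: on average the two forming bonds stand at 35% of their change in bond order at the transition state of the chloro member, and on average the two forming bonds stand at 35% of their change in bond order at the transition state of the bromo member. At the transition state of the bromo member, C5-C1 is further along than C2-C6.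

Now the distance across the C5-C1 gap. In the calculation, in rising order of the length of C5-C1 at the transition state: the methoxy member, 1.99 Å; the bromo member, 2.05 Å, and the chloro member, 2.05 Å, and the methyl member, 2.07 Å, about the same.

And how evenly do the two new bonds change? In rising order of the synchronicity at the transition state: the methoxy member, 0.54; the bromo member, 0.66, and the chloro member, 0.66, and the methyl member, 0.66, about the same.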